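The bonds to make and break all stand in `[H]/N=[C:8](/[OH:7])[CH:3](C)/[CH:1]=[N:2]/[H]>>C/[CH:3]=[CH:1]\[NH2:2].N=[C:8]=[O:7]`: N2-H7 has to form, while H7-O7 and C3-C8 have to break. By its class are meant the steps of two public data sets, computed anew, that share its pattern of bonds formed, broken and changed in order between the same elements.

The reactant, `[H]/[N:2]=[CH:1]/[CH:3](C)/[C:8]([OH:7])=N\[H]`, is an open chain with no ring in it. Its central carbon, C3, bears one hydrogen and a methyl group, and it is joined to two further carbons, C1 and C8. C1 bears one hydrogen and has a double bond to N2, an imine nitrogen that carries a hydrogen of its own. C8 has a double bond to a second nitrogen, which also carries one hydrogen, and a single bond to O7. O7 is a hydroxyl oxygen, and its hydrogen is H7.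

Now read the changes along the chain. H7 passes from O7 to N2, and C3-C8 breaks, so the one molecule becomes two. C1-C3 rises to a double bond, N2-C1 drops to a single bond, and C8-O7 rises to a double bond. At the saddle point the reacting atoms N2, C1, C3, C8, O7 and H7 form a ring of six atoms. The methyl group and the nitrogen on C8 stand outside that ring, and their bonds stay as drawn.

The products are `C/[CH:3]=[CH:1]\[NH2:2]`, an enamine whose N2 now bears two hydrogens, the former H7 among them, and `N=[C:8]=[O:7]`, isocyanic acid, in which C8 has a double bond to each of its two neighbours and O7 bears no hydrogen.

Both barriers are electronic energies in the gas phase, counted from the minimum at the reactant end of the path, on geometries from B3LYP-D3(BJ)/def2-SVP. This step's barrier is 24.0 kcal/mol at M06-2X/def2-TZVP and 24.3 kcal/mol at ωB97M-V/def2-TZVP: it moves by +0.3 kcal/mol. The class's own record, 31 steps computed alike: a median move of +0.5 kcal/mol, eight of ten from -0.1 kcal/mol to +1.4 kcal/mol: this step lies inside that span. A small median move, +0.5 kcal/mol: what counts on a next step of this class computed alike is the allowance, 0.9 kcal/mol around the barrier at M06-2X/def2-TZVP with the median added: it held in eight of ten or more of these steps. For this step too the sum came within the allowance: 24.5 kcal/mol, 0.2 kcal/mol from its barrier at ωB97M-V/def2-TZVP; taken as it is, the barrier at M06-2X/def2-TZVP misses that at ωB97M-V/def2-TZVP by 0.3 kcal/mol; this step is one of the 31 steps counted.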